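Two new bonds have to be made in this reaction, `C[C:6]#[N+:4][CH2-:7].O=[N+]([O-])[C:9]1=[CH:1]CCCC1>>C[C:6]1=[N:4][CH2:7][C@H:1]2CCCC[C@@:9]12[N+](=O)[O-]`: C6-C9 and C7-C1. On the drawing nothing has to break outright, C6-N4 drops to a double bond, and C9-C1 drops to a single bond. Look at the two molecules in turn. In the left-hand one, C6 carries the methyl group and is triply bonded to N4, which bears a formal positive charge, and C7 is a methylene end with a formal negative charge. In the other one, C9 carries the nitro group and C1 is its neighbour across the ring double bond. The product has a new five-membered ring fused to the old six-membered ring.

The step drawn here, read from left to right, is a 1,3-dipolar cycloaddition of a nitrile ylide to an alkene.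

Now, how high is the barrier of this step? And when someone quotes you a barrier, which number is it? Where do the different kinds of energy place one and the same saddle point, and what does the choice of standard state do to it? Keep those questions open and take the kinds of energy one at a time.

Every number needs a convention, and here is ours: unless the sentence names something else, read every energy as electronic energy at ωB97M-V/def2-TZVP on geometries from B3LYP-D3(BJ)/def2-SVP in the gas phase and every barrier as measured from the separated molecules.

Where do we start? With the bare potential surface. In the calculation the saddle point has a barrier that comes to 5.6 kcal/mol above the separated molecules, in electronic energy at ωB97M-V/def2-TZVP//B3LYP-D3(BJ)/def2-SVP in the gas phase. Now switch on the zero-point vibrations. That gives a barrier that comes to 6.7 kcal/mol above the separated molecules, in electronic energy with zero-point energy at ωB97M-V/def2-TZVP//B3LYP-D3(BJ)/def2-SVP in the gas phase. And enthalpy? Next comes a barrier that comes to 6.4 kcal/mol above the separated molecules, in enthalpy at ωB97M-V/def2-TZVP//B3LYP-D3(BJ)/def2-SVP in the gas phase.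

Then free energy. The same saddle point now has a barrier that comes to 19.2 kcal/mol above the separated molecules, in free energy (harmonic, 1 atm) at ωB97M-V/def2-TZVP//B3LYP-D3(BJ)/def2-SVP in the gas phase. As a shift, going from electronic energy to free energy (harmonic, 1 atm) at B3LYP-D3(BJ)/def2-SVP in the gas phase raises the barrier, counted from the separated molecules, by 13.6 kcal/mol.

What is the Grimme treatment of low modes? Each vibration's entropy is placed between that of a harmonic oscillator and that of a free rotor, the softer the vibration the closer to the rotor, while zero-point energy and enthalpy stay harmonic. With that treatment the saddle point has a barrier that comes to 19.6 kcal/mol above the separated molecules, in free energy (low modes after Grimme, 1 atm) at ωB97M-V/def2-TZVP//B3LYP-D3(BJ)/def2-SVP in the gas phase.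

One thing is left to change, the standard state. Take the harmonic vibrations again: the saddle point has a barrier that comes to 17.3 kcal/mol above the separated molecules, in free energy (harmonic, 1 M) at ωB97M-V/def2-TZVP//B3LYP-D3(BJ)/def2-SVP in the gas phase. Take the Grimme treatment of the low modes: the calculation returns a barrier that comes to 17.7 kcal/mol above the separated molecules, in free energy (low modes after Grimme, 1 M) at ωB97M-V/def2-TZVP//B3LYP-D3(BJ)/def2-SVP in the gas phase.

Where does the step lead? Look at the other end of the path, the product with its fused rings.

The step has a -58.8 kcal/mol reaction energy between the minima at the two ends of the path, in electronic energy at B3LYP-D3(BJ)/def2-SVP in the gas phase.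

The step has a -67.7 kcal/mol reaction energy between the minima at the two ends of the path, in electronic energy at ωB97M-V/def2-TZVP//B3LYP-D3(BJ)/def2-SVP in the gas phase.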